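Which bonds change in this step, and what does each reacting atom bear at either end of it? The drawn reaction, `Clc1cccc([C:5]([C:4]2=[C:3]([CH3:8])CCC2)=[O:1])c1>>Clc1cccc(/[C:5](=[C:4]2\CCC[C:3]2=[CH2:8])[OH:1])c1`, has a methyl group, C8, on the ring carbon C3 and a carbonyl group, C5 and O1, on the neighbouring ring carbon C4. The step drawn here, read from left to right, is a [1,5] sigmatropic shift of hydrogen from a methyl group, cis to the carbonyl group, to the oxygen of an enone or enal, giving a dienol. The reactant `[CH3:8][C:3]1=[C:4]([C:5](=[O:1])c2cccc(Cl)c2)CCC1` is a cyclopentene: the ring has five atoms, C3 and C4 share its double bond, and three methylene groups link C3 back to C4. Besides O1 and C4, the carbonyl carbon C5 bears a phenyl ring with a chlorine atom meta to C5. The methyl carbon C8 bears three hydrogens, and H8 is the one that takes part in the step. The reacting atoms form one chain, C8, C3, C4, C5, O1, with H8 on its C8 end. The H8-C8 bond breaks and the H8-O1 bond forms. Along the chain, C8-C3 rises to a double bond, C3-C4 drops to a single bond, C4-C5 rises to a double bond, and C5-O1 drops to a single bond. The product `[CH2:8]=[C:3]1CCC/[C:4]1=[C:5](/[OH:1])c1cccc(Cl)c1` is a dienol with both of its carbon-carbon double bonds outside the ring: C3 now bears a methylene end, and C5 bears a hydroxyl group beside the chlorinated phenyl ring. The class here is one where one molecule passes through the saddle point; the barriers stand above the reactant at its lowest located minimum, and B3LYP-D3(BJ)/def2-SVP, gas phase, supplied energies, geometries and harmonic frequencies. Zero-point energy is what a molecule's vibrations keep at absolute zero; a barrier takes in its change from starting point to saddle point. With zero-point energy the barrier of this step reads 25.6 kcal/mol, in electronic energy 28.4 kcal/mol: they differ by the correction, -2.8 kcal/mol. Four in five corrections among 225 counted steps of this class fall between -2.8 kcal/mol and -2.5 kcal/mol; the median is -2.6 kcal/mol; the step told here lies at the lower end of that range. An estimate for a further step of the class: its electronic barrier with 2.6 kcal/mol taken off, give or take 0.2 kcal/mol; at least four counted steps in five bear that out. For this step the median correction gives 25.8 kcal/mol, the computed barrier 25.6 kcal/mol: a gap of 0.2 kcal/mol, inside the margin.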